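`COC(=O)O[C:10]1=[CH:6][CH:4]=[C:5](C)[CH2:3][S:1](=O)(=O)[CH2:7]1`

Two methylene carbons, C3 and C7, flank the sulfonyl sulfur S1 in this reaction: `COC(=O)O[C:10]1=[CH:6][CH:4]=[C:5](C)[CH2:3][S:1](=O)(=O)[CH2:7]1>>COC(=O)O[C:10](/[CH:6]=[CH:4]\[C:5](C)=[CH2:3])=[CH2:7].O=[S:1]=O`.

The step drawn here, read from left to right, is a cheletropic loss of sulfur dioxide from a 2,7-dihydrothiepine 1,1-dioxide to a hexa-1,3,5-triene whose middle double bond is cis along the chain.

What is the molecule on the left? It is a seven-membered ring of six carbons and one sulfur. Going round from S1, the ring runs through C3, C5, C4, C6, C10 and C7, and C7 closes back onto S1. S1 carries two oxygens, each doubly bonded. The ring has two carbon-carbon double bonds, C5-C4 and C6-C10, and the single bond C4-C6 lies between them.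

What sits at the carbons that are bonded to sulfur? C3 and C7 each hold two hydrogens. The neighbour of C3 is C5, which bears a methyl group. The neighbour of C7 is C10, which bears the oxygen of a methyl carbonate group. C4 and C6 each hold one hydrogen.

What stands on the right? There are two separate molecules. One is sulfur dioxide, made of S1 and its two oxygens. The other is an open chain of six carbons in the order C3, C5, C4, C6, C10, C7, with C3 and C7 as its methylene ends.

Which bonds are gone, and which are new? C3-S1 breaks, and C7-S1 breaks. No new bond joins two atoms that were apart on the left. Along the chain, C3-C5 rises to a double bond, C4-C6 rises to a double bond, and C10-C7 rises to a double bond. C5-C4 drops to a single bond, and C6-C10 drops to a single bond.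

A reaction energy is the difference between the separate, relaxed molecules of the two sides; both levels are run on one set of geometries, from B3LYP-D3(BJ)/def2-SVP; all energies are electronic energies in the gas phase.

At B3LYP-D3(BJ)/def2-SVP this step's reaction energy is 19.1 kcal/mol; at B3LYP-D3(BJ)/def2-TZVP it is 21.6 kcal/mol, a shift of +2.5 kcal/mol.

For this class (137 counted steps), the shift has a median of +3.2 kcal/mol, eight of ten from +1.7 kcal/mol to +3.9 kcal/mol; this step, one of those counted, lies inside that span.

Given a further step of the class, its reaction energy at B3LYP-D3(BJ)/def2-SVP plus 3.2 kcal/mol stands for the one at B3LYP-D3(BJ)/def2-TZVP, give or take 1.5 kcal/mol, that span's farthest reach from its median; the margin tells how well the one level can stand in for the other in this class, not how accurate either is.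

On this step: 19.1 kcal/mol plus 3.2 kcal/mol gives 22.3 kcal/mol; at B3LYP-D3(BJ)/def2-TZVP the calculation gives 21.6 kcal/mol; 0.7 kcal/mol apart, inside the margin.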